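`C[S@:2](=O)[O:9][CH2:1][C:6]#[C:4]c1ccccc1>>C[S@:2](=O)(=[O:9])[C:4](c1ccccc1)=[C:6]=[CH2:1]`

`COc1ccc([C:4]#[C:6][CH2:1][O:9][S@:2](C)=O)cc1>>COc1ccc([C:4](=[C:6]=[CH2:1])[S@@:2](C)(=O)=[O:9])cc1`

Each of the two reactions drawn here, read from left to right, is a [2,3] rearrangement of a propargyl sulfinate to an allenyl sulfone.

One change separates the two structures: the 4-methoxyphenyl member carries a methoxy group on its aromatic ring, where the phenyl member has a hydrogen. The rest is drawn alike, so one account covers both. Reading along the reactant chain, sulfur S2 bears a methyl group, a doubly bonded oxygen and a singly bonded oxygen, O9. O9 links to the methylene carbon C1, C1 is bonded to the alkyne carbon C6, and C6 is triple-bonded to C4, which carries the aromatic ring. In each member the C4-S2 bond forms and the C1-O9 bond breaks. O9-S2 rises to a double bond, C6-C1 rises to a double bond, and C4-C6 goes from a triple bond to a double bond. The reacting atoms S2, O9, C1, C6 and C4 form a ring of five atoms at the transition state. The aromatic ring sits directly on C4, an atom that gains a bond. The methoxy group is further off, at the ring carbon opposite the one bonded to C4, and none of its bonds changes. Each product is an allene built from C1, C6 and C4, with a methylene end at C1. C4 carries the aromatic ring and the sulfonyl sulfur S2, which now holds the methyl group and two doubly bonded oxygens, O9 among them.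

No structure is optimised anew for either level: the geometries are those of B3LYP-D3(BJ)/def2-SVP; which barrier is the lower is said only for gaps over 1.0 kcal/mol; electronic energy and the gas phase apply to every barrier here; the zero of both barriers is the reactant at its lowest located minimum.

At M06-2X/def2-TZVP, the phenyl member has a barrier of 32.3 kcal/mol and the 4-methoxyphenyl member one of 37.5 kcal/mol; between the two lies a gap of 5.2 kcal/mol, the phenyl member being the lower.

At ωB97M-V/def2-TZVP the calculation gives 28.6 kcal/mol for the phenyl member and 34.9 kcal/mol for the 4-methoxyphenyl member, a gap of 6.3 kcal/mol with the phenyl member as the lower.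

The phenyl member's barrier moves by -3.7 kcal/mol from M06-2X/def2-TZVP to ωB97M-V/def2-TZVP, the 4-methoxyphenyl member's by -2.6 kcal/mol; the gap between the two, counted as the 4-methoxyphenyl member's barrier less the phenyl member's, changes from +5.2 kcal/mol to +6.3 kcal/mol, by 1.1 kcal/mol.

With 39 pairs of 33 reactions of this class counted, the sizes of the moves have these medians: 2.6 kcal/mol for a barrier, 0.2 kcal/mol for a gap; for eight of ten gaps the move is 0.8 kcal/mol or less; 16 of the pairs have a gap that is called at M06-2X/def2-TZVP: at ωB97M-V/def2-TZVP the order is kept in 13 of these, turned round in none and too close to call in 3; this pair is among those counted.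

Where a further pair of the class comes in, carry the gap over from M06-2X/def2-TZVP to ωB97M-V/def2-TZVP unchanged and allow 0.8 kcal/mol, which covers eight cases of ten; a barrier by itself moves by 2.6 kcal/mol in the median, at least twice as far as a gap (0.2 kcal/mol); these numbers are on the change of level alone, not on how true either level is.

Worked on this pair: a move of 1.1 kcal/mol, beyond the allowance of 0.8 kcal/mol; the phenyl member has the lower barrier at M06-2X/def2-TZVP and at ωB97M-V/def2-TZVP alike: the order holds.

How often such an estimate holds was counted on some computed cases of the class; for further cases it may hold less often.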